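`FC(F)(F)c1cccc([C@H:6]2[CH:3]=[CH:8][O:9]2)c1`

A phenyl ring with a trifluoromethyl group in the meta position sits on C6, the one saturated ring carbon of the reactant, and the neighbours of C6 in the ring are the oxygen O9 and the alkene carbon C3: `FC(F)(F)c1cccc([C@H:6]2[CH:3]=[CH:8][O:9]2)c1>>FC(F)(F)c1cccc(/[CH:6]=[CH:3]/[CH:8]=[O:9])c1`. The step drawn here, read from left to right, is a four-electron ring opening of a 2H-oxete. The reactant is a four-membered ring of C6, C3, C8 and O9, with a double bond between C3 and C8. C6 is a stereocentre and bears one hydrogen beside the aryl group, while C3 and C8 each bear one hydrogen. O9 is joined to both C6 and C8, and the ring is a cyclic enol ether. The product is an open-chain enal, with the aryl group on C6 and the chain running through C3 to the carbonyl carbon C8. The O9-C6 bond breaks. C3-C6 rises to a double bond, drawn E in the product. C8-C3 drops to a single bond. O9-C8 rises to a double bond.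

Each barrier stands above the reactant at its lowest located minimum; one level serves throughout, B3LYP-D3(BJ)/def2-SVP, and the energies are electronic; the geometries are those optimised in the gas phase, and a solvent model enters by single-point energies on them. For this step the calculation gives a barrier of 17.5 kcal/mol in the gas phase and of 16.6 kcal/mol in a conductor-like polarizable continuum model of toluene, and the shift is -0.9 kcal/mol. Looking at all 318 counted steps of this class, the barrier shifts by a median of -0.9 kcal/mol, in eight of ten steps by -1.3 kcal/mol to -0.4 kcal/mol; this step belongs to those counted and lies within that span. If a further step of this class is in question, take 0.9 kcal/mol off the value in the gas phase, and the result estimates that step's barrier in the conductor-like model of toluene; the margin that goes with the estimate is 0.5 kcal/mol, the span's greatest distance from the median; the margin speaks of the shift alone and leaves open whether the continuum model is right; with 0.5 kcal/mol of margin on 0.9 kcal/mol, eight cases of ten share the sign of the shift, while its size runs from -1.3 kcal/mol to -0.4 kcal/mol. Put to this step, the rule gives 17.5 kcal/mol less 0.9 kcal/mol, or 16.6 kcal/mol: to the tenth the barrier computed in the conductor-like model of toluene; with nothing taken off the gap would be 0.9 kcal/mol.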